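In the reactant `CC(C)[C@@H](C)[c:9]1[n:7][s:6][c:2](=O)[o:5]1`, the ring carbon C9 carries a branched alkyl group, and the ring carbon C2 carries a carbonyl oxygen outside the ring. The carbon bonded to C9 is a stereocentre as drawn, and it bears a methyl group, a hydrogen and an isopropyl group. The reaction as drawn is `CC(C)[C@@H](C)[c:9]1[n:7][s:6][c:2](=O)[o:5]1>>CC(C)[C@@H](C)[C:9]#[N+:7][S-:6].O=[C:2]=[O:5]`. As drawn, from left to right, this step is a loss of carbon dioxide from a 1,3,4-oxathiazol-2-one to a nitrile sulfide.

The ring of the reactant has five atoms, in the sequence C9, N7, S6, C2, O5. C2 stands between the sulfur S6 and the ring oxygen O5, and C9 stands between N7 and O5. Two bonds break, C9-O5 and S6-C2, and each is a bond of the ring. No new bond joins atoms that were apart in the reactant. The product side holds two molecules. One is the nitrile sulfide `CC(C)[C@@H](C)[C:9]#[N+:7][S-:6]`, an open chain that ends at S6, with a formal positive charge on N7, a formal negative charge on S6, and C9-N7 drawn as a triple bond. The other is carbon dioxide, `O=[C:2]=[O:5]`, where C2-O5 rises to a double bond and the former carbonyl oxygen is the second oxygen on C2.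

A reaction energy is the difference between the separate, relaxed molecules of the two sides; one set of geometries, optimised at B3LYP-D3(BJ)/def2-SVP, serves both levels; all energies are electronic energies in the gas phase. This step's reaction energy reads 14.9 kcal/mol at B3LYP-D3(BJ)/def2-SVP and 11.9 kcal/mol at B3LYP-D3(BJ)/def2-TZVP; the shift is -3.0 kcal/mol. Within the class, over 261 counted steps, shifts run from -3.2 kcal/mol to -2.2 kcal/mol in eight cases of ten, with a median of -2.9 kcal/mol; among those counted, this step lies inside that span. Given a further step of the class, the estimate of the reaction energy at B3LYP-D3(BJ)/def2-TZVP is the value at B3LYP-D3(BJ)/def2-SVP less 2.9 kcal/mol, allowing 0.7 kcal/mol, as far as that span reaches from the median; the margin tells how well the one level can stand in for the other in this class, not how accurate either is. On this step: 14.9 kcal/mol less 2.9 kcal/mol gives 12.0 kcal/mol; the value computed at B3LYP-D3(BJ)/def2-TZVP is 11.9 kcal/mol, a gap of 0.1 kcal/mol, inside the margin.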